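The six-membered ring of `COC(=O)[c:1]1[n:6][n:4][cH:7][n:9][n:3]1` holds four nitrogen atoms and two carbon atoms: C1 carries the methyl ester group and lies between N3 and N6, and C7 carries a hydrogen and lies between N4 and N9. In `COB(OC)[C:8]#[CH:10]` the triple bond C8-C10 has the boron atom with its two methoxy groups on C8 and a hydrogen on C10. The two molecules give `COB(OC)[C:8]1=[CH:10][C@@H:7]2[N:4]=[N:6][C@@:1]1(C(=O)OC)[N:3]=[N:9]2`. Two bonds form, C1-C8 and C7-C10, so a bridge of two carbon atoms joins C1 and C7 across the ring. C8-C10 drops to a double bond. N3-N9 and N6-N4 each rise to a double bond, while C1-N3, N9-C7, C1-N6 and N4-C7 each drop to a single bond. As drawn, from left to right, this step is a Diels-Alder reaction of an azine with an alkyne.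

How high is the barrier of this step? Which kind of energy does the number carry, and from which starting point is it counted? Throughout, the level is ωB97M-V/def2-TZVP//B3LYP-D3(BJ)/def2-SVP in the gas phase, the energies are given in electronic energy and a barrier is counted from the separated molecules, unless something else is named. On that footing the step has a barrier of 11.2 kcal/mol at ωB97M-V/def2-TZVP//B3LYP-D3(BJ)/def2-SVP in the gas phase, in electronic energy, above the separated molecules.

What happens to this number as each term of the energy joins it? Next comes a barrier of 12.4 kcal/mol at ωB97M-V/def2-TZVP//B3LYP-D3(BJ)/def2-SVP in the gas phase, in electronic energy with zero-point energy, above the separated molecules. The enthalpy of activation is the difference in enthalpy between the transition state and the starting point, which contains the thermal energy of the molecules as well as their electronic and zero-point energy. For this quantity the step has a barrier of 11.6 kcal/mol at ωB97M-V/def2-TZVP//B3LYP-D3(BJ)/def2-SVP in the gas phase, in enthalpy, above the separated molecules. At B3LYP-D3(BJ)/def2-SVP in the gas phase, enthalpy in place of electronic energy moves the barrier, counted from the separated molecules, by 0.4 kcal/mol: the two values count as about the same.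

The free energy is the next kind to ask about. Its harmonic form gives a barrier of 27.5 kcal/mol at ωB97M-V/def2-TZVP//B3LYP-D3(BJ)/def2-SVP in the gas phase, in free energy (harmonic, 1 atm), above the separated molecules. At B3LYP-D3(BJ)/def2-SVP in the gas phase, free energy (harmonic, 1 atm) in place of electronic energy raises the barrier, counted from the separated molecules, by 16.3 kcal/mol. The low modes can also be treated after Grimme, which gives a barrier of 27.5 kcal/mol at ωB97M-V/def2-TZVP//B3LYP-D3(BJ)/def2-SVP in the gas phase, in free energy (low modes after Grimme, 1 atm), above the separated molecules. The standard state is the remaining choice in this series. The harmonic treatment gives a barrier of 25.6 kcal/mol at ωB97M-V/def2-TZVP//B3LYP-D3(BJ)/def2-SVP in the gas phase, in free energy (harmonic, 1 M), above the separated molecules. The treatment after Grimme gives a barrier of 25.6 kcal/mol at ωB97M-V/def2-TZVP//B3LYP-D3(BJ)/def2-SVP in the gas phase, in free energy (low modes after Grimme, 1 M), above the separated molecules.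

Every number so far stands on the separated molecules. From a second starting point the step has a barrier of 20.7 kcal/mol at ωB97M-V/def2-TZVP//B3LYP-D3(BJ)/def2-SVP in the gas phase, in electronic energy, above the complex of the two partners. The same saddle point also carries a barrier of 23.9 kcal/mol at ωB97M-V/def2-TZVP//B3LYP-D3(BJ)/def2-SVP in the gas phase, in free energy (harmonic, 1 atm), above the complex of the two partners. How far apart do the two zeros lie? Counted from the complex of the two partners the barrier in electronic energy at B3LYP-D3(BJ)/def2-SVP in the gas phase is 12.6 kcal/mol higher than counted from the separated molecules. Keep basis-set superposition in mind: with a double-zeta basis, partners that sit close use each other's basis functions, so the complex and the saddle point both come out a few kcal/mol too low relative to the separated molecules.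

Where does the step lead? The path has a reaction energy of -29.6 kcal/mol at B3LYP-D3(BJ)/def2-SVP in the gas phase, in electronic energy, between the minima at the two ends of the path. The step has a reaction energy of -31.6 kcal/mol at ωB97M-V/def2-TZVP//B3LYP-D3(BJ)/def2-SVP in the gas phase, in electronic energy, between the minima at the two ends of the path.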